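Which bonds change in this step, and what does it come to in numbers?

Good question; let us take the drawing slowly, starting from the groups at the reacting atoms: `CC[C:7](=[CH2:8])[O:3][B:5](C)C.C[CH:2]=[O:1]>>CC[C:7]([CH2:8][C@@H:2](C)[O:1][B:5](C)C)=[O:3]`. As drawn, from left to right, this step is an aldol addition of a boron enolate to an aldehyde over a ring of six in which boron passes from the enolate's oxygen to the aldehyde's.

On the left stand two molecules. The enolate, `[CH2:8]=[C:7](CC)[O:3][B:5](C)C`, has an ethyl group on C7, and C8, at the other end of its carbon-carbon double bond, is a methylene end with two hydrogens. O3 stands on C7 and carries B5, and B5 bears two methyl groups. The aldehyde, `C[CH:2]=[O:1]`, has a methyl group and one hydrogen on its carbonyl carbon C2, and O1 is its carbonyl oxygen. On the right stands one molecule, `CC[C:7](=[O:3])[CH2:8][C@@H:2](C)[O:1][B:5](C)C`, with a ketone at C7 and the oxygen O1, now bearing boron, on C2.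

Now the bonds themselves. C8-C2 forms: this new carbon-carbon bond joins the methylene end of the enolate to the carbonyl carbon of the aldehyde. B5-O1 forms, and O3-B5 breaks. C8-C7 drops to a single bond, C7-O3 rises to a double bond, and O1-C2 drops to a single bond. C2 ends up with four different groups and is drawn with one configuration, a stereocentre that the aldehyde lacks.

Geometries, harmonic frequencies and energies are all computed at B3LYP-D3(BJ)/def2-SVP in the gas phase; throughout this class two molecules become one; each reaction energy is the difference between the separate, relaxed molecules of the two sides: what the product side has, less what the reactant side has; each species counts as an ideal gas at 1 atm, 298.15 K; what is called the entropy term is minus the temperature times the change of entropy: plus where entropy is lost, minus where it is gained. The correction of this step is +15.9 kcal/mol: its reaction energy is -32.0 kcal/mol in electronic energy and -16.1 kcal/mol in free energy. The entropy term alone comes to +12.8 kcal/mol: the product is one molecule where two moved and turned freely, and that motion is now vibration; beside the entropy term stands +3.1 kcal/mol of zero-point energy and thermal enthalpy. Whatever the class, over 30,148 computed steps in which two molecules become one, the largest with 28 non-hydrogen atoms, the corrections centre on a median of +18.1 kcal/mol, with four in five between +16.0 kcal/mol and +19.8 kcal/mol; for a similar step of a class not counted here the rule by the count of molecules says: add 18.1 kcal/mol to its electronic reaction energy; margin 2.1 kcal/mol. That count is mostly of cycloadditions, though, and a whole class of any kind can lie outside its margin, often at about 15 kcal/mol. +16.3 kcal/mol is the median correction of 70 counted steps of this one class; four in five of them lie from +15.0 kcal/mol to +16.9 kcal/mol; this step lies inside that range. The class's rule gives a further step's reaction energy in free energy as its electronic reaction energy plus 16.3 kcal/mol, and its margin is 1.3 kcal/mol, that range's farthest reach from its median, which covers at least four in five of the counted steps; what the margin covers is the correction's spread, not the error of a reaction energy. For this step the estimate by the count of molecules is -13.9 kcal/mol, the computed value -16.1 kcal/mol: 2.2 kcal/mol away, outside the count's margin of 2.1 kcal/mol. Worked with the class's median, -32.0 kcal/mol plus 16.3 kcal/mol comes to -15.7 kcal/mol, which lies 0.4 kcal/mol from the computed -16.1 kcal/mol, inside the class's margin of 1.3 kcal/mol; on this step the class's rule is the closer of the two.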